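I begin with what the forecaster could see: the two structures and the list of bonds that change. It could see no number from the calculation. So I begin where it began, with the step as drawn.

`[H]/N=[C:1](/[O:4]N)[CH2:3][O:6]N>>[H]/N=[C:1](\[O:6]N)[CH2:3][O:4]N`

I read the left side. C1 is the imine carbon and carries O4. C3 is the methylene carbon and carries O6. Each of these oxygens also carries an amino nitrogen. On the right side the two oxygens have traded carbons. So C3-O4 forms and C1-O6 forms, while C1-O4 breaks and C3-O6 breaks. That makes two bonds formed and two broken in one step. C1 and C3 stay bonded to each other on both sides.

Now the forecaster's reasoning. The forecaster pictured both oxygens bridging the two carbons. It reasoned that the connectivity was the same at both ends and that the transition state should be central. The forecaster reasoned that four atoms had to enter one tight arrangement. It argued that both breaking bonds had to be partly broken in that arrangement. It assumed that no nucleophile or base was there to assist. It thought that lone pairs on the oxygens could lend the bridge some stabilisation. It inferred a barrier from those points. For O6 the forecaster expected partial bonds to both carbons. It expected C1-O6 and C3-O6 to be nearly equal. It expected C1-O6 to be slightly the longer because C1 was flatter and that partial bond would be less developed.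

I turn to the calculation, and I take the energies first. The level is ωB97M-V/def2-TZVP//B3LYP-D3(BJ)/def2-SVP in the gas phase and the energies are given in electronic energy, unless something else is named; a barrier is counted from the minimum at the reactant end of the path. Between the two ends of the path stands a -1.8 kcal/mol reaction energy in electronic energy between the minima at the two ends of the path at ωB97M-V/def2-TZVP//B3LYP-D3(BJ)/def2-SVP in the gas phase. For the climb, the calculation gives a barrier in electronic energy above the minimum at the reactant end of the path at ωB97M-V/def2-TZVP//B3LYP-D3(BJ)/def2-SVP in the gas phase that comes to 95.5 kcal/mol. The blind forecast of 52.0 kcal/mol for the barrier in electronic energy above the minimum at the reactant end of the path at ωB97M-V/def2-TZVP//B3LYP-D3(BJ)/def2-SVP in the gas phase came out 43.5 kcal/mol too low.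

Now the geometry. At the transition state the reacting atoms form a ring of four atoms. I take O6 next. The bond it leaves shows C3-O6 measuring 1.41 Å at the reactant end of the path. The optimised structure has C3-O6 measuring 1.88 Å at the transition state. The forecast of 1.96 Å for C3-O6 came out 0.08 Å too long, which counts as a hit. Its new bond shows C1-O6 measuring 1.37 Å at the product end of the path. The same optimised structure has C1-O6 measuring 2.17 Å at the transition state. The forecast of 2.02 Å for C1-O6 came out 0.15 Å too short, which counts as a hit.

Now O4. Its two bonds show C1-O4 measuring 2.11 Å and C3-O4 measuring 1.86 Å.

Next I weigh each bond by its electrons. Bond orders are Wiberg bond orders in the IAO basis and charges are IAO charges, at B3LYP-D3(BJ)/def2-SVP. Around O4 I find a C1-O4 bond order of 0.21 at the transition state and a C3-O4 bond order of 0.42. Around O6 I find a C3-O6 bond order of 0.41 and a C1-O6 bond order of 0.18. The oxygens also carry charge: the computed values include O6 with a charge of -0.32 e at the reactant end of the path and O6 with a charge of -0.49 e at the transition state. For the other oxygen I note O4 with a charge of -0.26 e at the reactant end of the path and O4 with a charge of -0.45 e at the transition state.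

How far has each bond come? C1-O4 stands at 83% of its change in bond order, and C3-O4 stands at 42% of its change in bond order. C3-O6 stands at 59% of its change in bond order, and C1-O6 stands at 15% of its change in bond order. The four bonds show a synchronicity of 0.71 at the transition state. Along the path the bonds change in one stage. On average the four forming and breaking bonds stand at 49% of their change in bond order at the transition state. The blind forecast that the transition state would be central holds: the saddle point is central.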